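The forecaster could see two drawn molecules, the product, and the list of bonds that change. It had no geometry, no energy and no bond order to go by. To name the molecules: partner A is `C/[N:5]=[CH:1]\[OH:2]`, which bears C1, O2, H2 and N5, and partner B is `N=[C:9]=[NH:6]`, which bears N6 and C9. They end as one molecule, `[H]/N=C(/N)N(C)C=O`.

What has to happen can be read off the drawings. N5-C9 forms and joins the two molecules. H2 changes hands: O2-H2 breaks and N6-H2 forms. The atoms N5, C1, O2, H2, N6 and C9 make up a ring of six reacting atoms.

How high should the barrier be? The forecaster reasoned that a ring of this size would be a comfortable arrangement for the addition. It thought that the methyl group should help the lone pair on N5, while the formyl-like fragment should weaken N5 as a nucleophile. The forecaster judged N6 to be a reasonable acceptor for the proton. Weighing a good ring against a middling nucleophile, it expected a barrier of middling height above the complex.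

What should the transition state look like? The forecaster reasoned that bonding to C9 would precede the full transfer of the proton. N5-C9 was therefore expected to be stretched but already partly made. O2-H2 was expected to be only somewhat elongated, with H2 expected to lie closer to O2 than to N6. The forecaster expected the release of energy to keep the transition state from lying late, and it concluded that the transition state would be central.

Now the calculation, beginning with the geometry at the saddle point. The bond that joins the two molecules comes out with N5-C9 at 2.29 Å at the transition state, against N5-C9 at 1.42 Å at the product end of the path. The blind forecast of 1.80 Å for N5-C9 at the transition state came out 0.49 Å too short.

Next the proton. The optimised structure has O2-H2 at 1.39 Å and N6-H2 at 1.16 Å. The guess that H2 would lie closer to O2 than to N6 does not hold. On the bond from oxygen, the forecast of 1.15 Å for O2-H2 came out 0.24 Å too short.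

How far have the bonds come? A word on definitions: charges are IAO charges and bond orders are Wiberg bond orders in the IAO basis, at B3LYP-D3(BJ)/def2-SVP. By that measure O2-H2 has covered 65% of the way to its product bond order at the transition state, and N6-H2 has covered 63% of the way to its product bond order. For the bond to carbon, N5-C9 has covered 21% of the way to its product bond order. The guess that bonding to C9 would come first does not hold: the transfer of the proton is further along. Averaging is done in the calculation itself: on average the three forming and breaking bonds stand at 50% of their change in bond order. As to the position along the path, the blind forecast that the transition state would be central holds: the transition state is central.

That leaves the energy. The convention is this: the level is ωB97M-V/def2-TZVP//B3LYP-D3(BJ)/def2-SVP in the gas phase and the energies are given in electronic energy, unless something else is named; a barrier is counted from the complex of the two partners. The climb to the saddle point is computed as a 30.1 kcal/mol barrier in electronic energy above the complex of the two partners at ωB97M-V/def2-TZVP//B3LYP-D3(BJ)/def2-SVP in the gas phase. The blind forecast of 17.0 kcal/mol for the barrier in electronic energy above the complex of the two partners at ωB97M-V/def2-TZVP//B3LYP-D3(BJ)/def2-SVP in the gas phase came out 13.1 kcal/mol too low.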